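`C=[C:7](C)[CH:1](N)[CH:8](C)[NH:9]O`

C7 carries a methylene end and a methyl group and is joined to C1. C1 carries an amino group and is joined to C8, which carries a methyl group and N9, and N9 carries a hydroxy group. The reaction as drawn is `C=[C:7](C)[CH:1](N)[CH:8](C)[NH:9]O>>C/[CH:8]=[CH:1]/N.C=[C:7](C)[NH:9]O`. Reading across the arrow, one molecule becomes two: N9-C7 forms, C1-C7 breaks, C8-N9 breaks, and C1-C8 rises to a double bond. One product has the amino group on C1 and the methyl group on C8. The other has N9 on C7, with the hydroxy group still on N9. At the saddle point, the reacting atoms C1, C7, N9 and C8 form a ring of four atoms.

The saddle point and the minima on both sides were optimised at B3LYP-D3(BJ)/def2-SVP in the gas phase, and every other level here is a single point on those structures. How high is the barrier of this rearrangement and fragmentation, what does the step cost or release, and what do the other levels give for each? Energies are given in electronic energy at B3LYP-D3(BJ)/def2-SVP in the gas phase, unless something else is named, and a barrier is counted from the minimum at the reactant end of the path. The calculation finds for this step a barrier in electronic energy above the minimum at the reactant end of the path at B3LYP-D3(BJ)/def2-SVP in the gas phase that comes to 77.9 kcal/mol. The step also carries a reaction energy of 7.2 kcal/mol in electronic energy between the minima at the two ends of the path at B3LYP-D3(BJ)/def2-SVP in the gas phase.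

The next level to take is B3LYP/def2-SVP, which has no dispersion term. Here the step has a barrier in electronic energy above the minimum at the reactant end of the path at B3LYP/def2-SVP//B3LYP-D3(BJ)/def2-SVP in the gas phase that comes to 78.4 kcal/mol. It comes with a reaction energy of 3.0 kcal/mol in electronic energy between the minima at the two ends of the path at B3LYP/def2-SVP//B3LYP-D3(BJ)/def2-SVP in the gas phase. What does the dispersion term do to the barrier? At B3LYP-D3(BJ)/def2-SVP, in electronic energy, the D3(BJ) dispersion term moves the barrier, counted from the minimum at the reactant end of the path, by 0.5 kcal/mol, which counts as about the same.

A further single point on the same structures shows for the step a barrier in electronic energy above the minimum at the reactant end of the path at ωB97M-V/def2-TZVP//B3LYP-D3(BJ)/def2-SVP in the gas phase that comes to 81.7 kcal/mol. Its two ends are joined by a reaction energy of 11.4 kcal/mol in electronic energy between the minima at the two ends of the path at ωB97M-V/def2-TZVP//B3LYP-D3(BJ)/def2-SVP in the gas phase. How large is the shift against the level of the geometry? Going from B3LYP-D3(BJ)/def2-SVP to ωB97M-V/def2-TZVP//B3LYP-D3(BJ)/def2-SVP, in electronic energy in the gas phase, raises the barrier, counted from the minimum at the reactant end of the path, by 3.8 kcal/mol.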